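At the saddle point of this step, where is the hydrogen: still on the alcohol's oxygen, or already on the terminal oxygen of the other molecule? The step as drawn is `O=C(C[C:2](CC(=O)C(F)(F)F)=[O+:7][O-:4])C(F)(F)F.CC[OH:1]>>CC[O:1][C:2](CC(=O)C(F)(F)F)(CC(=O)C(F)(F)F)[O:7][OH:4]`. As drawn, from left to right, this step is an addition of the O-H bond of a single water or alcohol molecule across a carbonyl oxide, computed in the gas phase. Partner A is `O=C(C[C:2](CC(=O)C(F)(F)F)=[O+:7][O-:4])C(F)(F)F`, which bears C2, O4 and O7, and partner B is `CC[OH:1]`, which bears O1 and H1. C2 carries two identical side chains, each a methylene group joined to a carbonyl group that bears a trifluoromethyl group. C2 is also doubly bonded to O7, which has a formal positive charge, and O7 is joined to O4, which has a formal negative charge. Two bonds form, C2-O1 and O4-H1, and one breaks, O1-H1. In the drawn product C2-O7 drops to a single bond. Do these changes run in one stage along the path, or in several? Along the path the bonds change in one stage.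

That leaves the geometry of the saddle point. The optimised structure there has C2-O1 at 1.93 Å and O4-H1 at 1.57 Å and O1-H1 at 1.04 Å at the transition state. O1-H1 at the transition state, 1.04 Å, is shorter than O4-H1, 1.57 Å, and the reactant end of the path has O1-H1 at 0.99 Å at the reactant end of the path. How far has each bond come? The charges are IAO charges and the bond orders are of Wiberg's kind, in the IAO basis, at B3LYP-D3(BJ)/def2-SVP. C2-O1 has made 36% of its change in bond order at the transition state, O4-H1 has made 25% of its change in bond order, and O1-H1 has made 14% of its change in bond order. At the transition state, O1-H1 is less advanced than C2-O1. Where does this place the saddle point between the two ends? The three forming and breaking bonds have made 25% of their change in bond order on average at the transition state, and this is an early transition state. Which partner gives up electrons on the way there? Partner B has given up 0.17 e of charge at the transition state, and partner A has taken up 0.17 e of charge at the transition state.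

Energies enter from here on: the setting, unless another is named: electronic energy, ωB97M-V/def2-TZVP//B3LYP-D3(BJ)/def2-SVP, the gas phase, with a barrier measured from the separated molecules. What do the frontier orbitals of the two partners show? The gap from the HOMO of partner B to the LUMO of partner A at B3LYP-D3(BJ)/def2-SVP, 3.9 eV, is smaller than the gap from the HOMO of partner A to the LUMO of partner B at B3LYP-D3(BJ)/def2-SVP, 8.7 eV. What does it cost to bend each partner into shape? The electronic distortion energy of partner B at B3LYP-D3(BJ)/def2-SVP in the gas phase, 3.4 kcal/mol, is smaller than that of partner A, 22.1 kcal/mol. Against that cost stands an electronic interaction energy of -34.9 kcal/mol between the two distorted partners at the transition state at B3LYP-D3(BJ)/def2-SVP in the gas phase. How high is the barrier? The calculation gives a -4.7 kcal/mol barrier above the separated molecules, in electronic energy at ωB97M-V/def2-TZVP//B3LYP-D3(BJ)/def2-SVP in the gas phase. Beside it stands an 11.8 kcal/mol barrier above the complex of the two partners, in electronic energy at ωB97M-V/def2-TZVP//B3LYP-D3(BJ)/def2-SVP in the gas phase. Counted from the separated molecules this barrier is negative: the two first bind to a complex 16.5 kcal/mol below them, and the saddle point still lies below where they started. Where does the step end? It ends with a reaction energy of -46.1 kcal/mol between the separate, relaxed molecules of the two sides, in electronic energy at ωB97M-V/def2-TZVP//B3LYP-D3(BJ)/def2-SVP in the gas phase.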